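`C[CH-:9]/[NH+:2]=[N:6]\O.C[CH2:3]C`

To make: C9-C3 and N6-H3; to break: C3-H3; the reaction as drawn is `C[CH-:9]/[NH+:2]=[N:6]\O.C[CH2:3]C>>C[CH:9]([NH:2][NH:6]O)[CH:3](C)C`. The steps of one class all share one pattern of changing bonds between the same elements; in this step a carbon-carbon bond forms, a hydrogen-nitrogen bond forms, a carbon-hydrogen bond breaks and a nitrogen-nitrogen double bond becomes a single bond; the members are steps that start from two molecules, taken from a public data set and computed anew. The class takes in which changing bonds share an atom and leaves out all else in a structure; in size the members go up to 9 non-hydrogen atoms. Two molecules go in, and I want them straight. One partner is an open chain of five heavy atoms: a methyl group on C9, then N2, then N6, which ends in a hydroxyl group. C9 is a carbanion carbon, with a formal negative charge, one hydrogen, the methyl group and its single bond to N2. N2 carries a formal positive charge and one hydrogen, and the double bond of the chain joins it to N6. The other partner is propane. Its central carbon is C3, with two methyl groups and two hydrogens, one of which is H3. Note the layout: C9 and N6 are both neighbours of N2, so C3 and H3 part company and land on opposite sides of N2. The product is a single neutral molecule. C9-C3 is new and gives C9 an isopropyl group, and N6-H3 is new and gives N6 a hydrogen beside its hydroxyl group. N6 is now joined to N2 by a single bond. On geometries from B3LYP-D3(BJ)/def2-SVP throughout: electronic energies in the gas phase, with barriers from the separated molecules. 48.3 kcal/mol at B3LYP/def2-SVP, 41.6 kcal/mol at B3LYP-D3(BJ)/def2-SVP: this step's barrier moves by -6.7 kcal/mol between the two. Among the 44 steps of its class computed alike the median move is -5.6 kcal/mol; between -6.8 kcal/mol and -4.4 kcal/mol lie eight of ten: this step lies inside that span. For a next step computed alike expect the barrier at B3LYP-D3(BJ)/def2-SVP within 1.2 kcal/mol of its barrier at B3LYP/def2-SVP plus the class's median: it held in eight of ten or more of these steps. Taken as it is, this step's barrier at B3LYP/def2-SVP misses the one at B3LYP-D3(BJ)/def2-SVP by 6.7 kcal/mol; the sum with the median, 42.7 kcal/mol, is 1.1 kcal/mol off, within the allowance. This step belongs to the 44 steps counted.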